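Two bonds have to be made and one broken in `c1cc([C:3]#[CH:1])co1.C[S:7][OH:8]>>C[S@@:7]([C:3](c1ccoc1)=[CH2:1])=[O:8]`: C1-H8 and C3-S7 form, and O8-H8 breaks. The alkyne `[CH:1]#[C:3]c1ccoc1` has its terminal carbon at C1 and carries the furan ring at C3. The second reactant, `C[S:7][OH:8]`, holds its methyl group on S7, and S7 is bonded to O8, which bears H8. In the product `[CH2:1]=[C:3](c1ccoc1)[S@:7](C)=[O:8]`, C3 carries S7 and the furan ring, C1 carries the former H8, and S7 keeps O8 and the methyl group. C1-C3, drawn triple in the alkyne, is drawn double in the product, and S7-O8 goes from single to double. As drawn, from left to right, this step is a syn addition of a sulfenic acid to an alkyne over five centres, giving the vinyl sulfoxide.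

The structures tell which atoms change partners; they give no height for the barrier. The saddle point and the minima on both sides were optimised at B3LYP-D3(BJ)/def2-SVP in the gas phase, and every other level named below is a single point on those structures. How high is the barrier at the level of the optimisation? How much energy does the step release? How far do these numbers differ from level to level?

What follows is electronic energy at B3LYP-D3(BJ)/def2-SVP in the gas phase, with each barrier counted from the separated molecules, wherever nothing else is named. For the saddle point, the calculation gives a barrier of 6.5 kcal/mol at B3LYP-D3(BJ)/def2-SVP in the gas phase, in electronic energy, above the separated molecules. Between the two sides of the step, it yields a -26.7 kcal/mol reaction energy at B3LYP-D3(BJ)/def2-SVP in the gas phase, in electronic energy, between the separate, relaxed molecules of the two sides.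

The next level to take up is B3LYP/6-31G(d). Its single points place the saddle point at a barrier of 13.3 kcal/mol at B3LYP/6-31G(d)//B3LYP-D3(BJ)/def2-SVP in the gas phase, in electronic energy, above the separated molecules. For the two sides of the step, they yield a -24.3 kcal/mol reaction energy at B3LYP/6-31G(d)//B3LYP-D3(BJ)/def2-SVP in the gas phase, in electronic energy, between the separate, relaxed molecules of the two sides. From B3LYP-D3(BJ)/def2-SVP to B3LYP/6-31G(d)//B3LYP-D3(BJ)/def2-SVP the barrier, counted from the separated molecules, rises by 6.8 kcal/mol; both barriers are in electronic energy in the gas phase.

What follows concerns this one saddle point and the levels named here. The remaining level is ωB97X-D/def2-SVP. Its single points come to a barrier of 11.9 kcal/mol at ωB97X-D/def2-SVP//B3LYP-D3(BJ)/def2-SVP in the gas phase, in electronic energy, above the separated molecules. The two sides of the step are separated by a -25.6 kcal/mol reaction energy at ωB97X-D/def2-SVP//B3LYP-D3(BJ)/def2-SVP in the gas phase, in electronic energy, between the separate, relaxed molecules of the two sides. From B3LYP-D3(BJ)/def2-SVP to ωB97X-D/def2-SVP//B3LYP-D3(BJ)/def2-SVP the barrier, counted from the separated molecules, rises by 5.4 kcal/mol; both barriers are in electronic energy in the gas phase.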